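`C=C/[CH:9]=[N+:1](/C)[O-:2].FC(F)(F)C[C:7]#[CH:3]>>C=C[C@@H:9]1[N:1](C)[O:2][CH:3]=[C:7]1CC(F)(F)F`

`C=C/[CH:9]=[N+:1](/C)[O-:2].FC[C:7]#[CH:3]>>C=C[C@@H:9]1[N:1](C)[O:2][CH:3]=[C:7]1CF`

The two reactions drawn here belong to one class: read from left to right, each is a 1,3-dipolar cycloaddition of a nitrone to an alkyne.

The trifluoromethyl member and the fluoro member start from one and the same nitrone, `C=C/[CH:9]=[N+:1](/C)[O-:2]`. In it, C9 is double-bonded to N1 and carries a vinyl group; N1 carries a methyl group and O2, and bears the formal positive charge, while O2 bears the formal negative charge. Each alkyne has a hydrogen on C3 and a methylene carbon on C7. In both members two bonds form, C9-C7 and O2-C3. C9-N1 drops to a single bond, and C7-C3, triple in the alkyne, is a double bond in the product. No bond is drawn as broken outright. The one change lies on the methylene carbon: it carries a trifluoromethyl group in the trifluoromethyl member's alkyne, `[CH:3]#[C:7]CC(F)(F)F`, and a fluorine atom in the fluoro member's alkyne, `[CH:3]#[C:7]CF`. That methylene carbon stands next to C7, so the changed group sits on no reacting atom and is separated from C7 by one carbon. The products, `C=C[C@H:9]1[C:7](CC(F)(F)F)=[CH:3][O:2][N:1]1C` and `C=C[C@H:9]1[C:7](CF)=[CH:3][O:2][N:1]1C`, are neutral and each contains a five-membered ring of C9, N1, O2, C3 and C7, with the vinyl group on C9 and the methyl group on N1.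

Both members' barriers are counted from the separated molecules; both levels are asked on one set of geometries, optimised at B3LYP-D3(BJ)/def2-SVP; the barriers are told in electronic energy, in the gas phase; two barriers that lie 1.0 kcal/mol or less apart count as too close to call.

The trifluoromethyl member comes to a barrier of 16.8 kcal/mol at B3LYP/def2-SVP, the fluoro member to one of 14.6 kcal/mol, a gap of 2.2 kcal/mol with the fluoro member as the lower.

At B3LYP-D3(BJ)/def2-SVP, the trifluoromethyl member has a barrier of 8.2 kcal/mol and the fluoro member one of 6.9 kcal/mol: the fluoro member has the lower one, by 1.3 kcal/mol.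

The trifluoromethyl member's barrier moves by -8.6 kcal/mol from B3LYP/def2-SVP to B3LYP-D3(BJ)/def2-SVP, the fluoro member's by -7.7 kcal/mol; the fluoro member's barrier less the trifluoromethyl member's makes a gap of -2.2 kcal/mol before the change and of -1.3 kcal/mol after, a move of 0.9 kcal/mol.

Over 266 counted pairs, made of 274 reactions of this class, the same change of level moves a barrier by 7.4 kcal/mol in the median and a pair's gap by 0.6 kcal/mol, sizes without sign; eight of ten gaps move by 1.1 kcal/mol or less; where the gap is called at B3LYP/def2-SVP, in 181 pairs, the order holds at B3LYP-D3(BJ)/def2-SVP in 157, turns in 2 and is too close to call in 22; this pair is one of those counted.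

Turning to a further pair of the class, the gap at B3LYP/def2-SVP carries over to B3LYP-D3(BJ)/def2-SVP as it is, within 1.1 kcal/mol in eight cases of ten; a barrier by itself moves by 7.4 kcal/mol in the median, at least twice as far as a gap (0.6 kcal/mol); these numbers are on the change of level alone, not on how true either level is.

The gap of this pair moves by 0.9 kcal/mol, which lies within the 1.1 kcal/mol of eight in ten; the fluoro member has the lower barrier at B3LYP/def2-SVP and at B3LYP-D3(BJ)/def2-SVP alike: the order holds.

How often such an estimate holds was counted on some computed cases of the class; for further cases it may hold less often.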